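Take the step as drawn: `COC(=O)[C:5](NC(C)=O)=[CH2:6].FC(F)(F)[C:9](=[O:3])[O:2][OH:8]>>COC(=O)[C@:5]1(NC(C)=O)[CH2:6][O:8]1.FC(F)(F)[C:9]([OH:3])=[O:2]`. Read the groups before anything else. C5 carries the ester group and the nitrogen of an amide group, C6 is a methylene end, and a double bond joins the two. In the other molecule, O8 carries H8 and is bound to O2, and O2 is bound to C9, which also holds O3 and the trifluoromethyl group. As drawn, from left to right, this step is an epoxidation of an alkene by a peracid (the Prilezhaev reaction).

What has to change can be read from the drawing. C6-O8 and C5-O8 form. The product carries a three-membered ring. O8-O2 and O8-H8 break, and H8-O3 forms. C6-C5 drops to a single bond, C9-O3 drops to a single bond, and O2-C9 rises to a double bond.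

A sceptic wants the terms settled before accepting any figure for this change. How high is the barrier? Counted from what? What becomes of the figure when the method changes, and when a surrounding medium is added?

Here the level is ωB97M-V/def2-TZVP//B3LYP-D3(BJ)/def2-SVP in the gas phase, energies are told in electronic energy and a barrier is measured from the separated molecules, save where something else is named. On that footing the calculation gives a barrier that comes to 15.3 kcal/mol above the separated molecules, in electronic energy at ωB97M-V/def2-TZVP//B3LYP-D3(BJ)/def2-SVP in the gas phase.

That figure depends on its starting point, and two molecules offer two of them. They can meet and form a complex, and that minimum is a zero of its own. From there the same saddle point carries a barrier that comes to 25.8 kcal/mol above the complex of the two partners, in electronic energy at ωB97M-V/def2-TZVP//B3LYP-D3(BJ)/def2-SVP in the gas phase. How far apart do the two zeros lie at the level of the geometries? Counted from the complex of the two partners the barrier in electronic energy at B3LYP-D3(BJ)/def2-SVP in the gas phase is 15.2 kcal/mol higher than counted from the separated molecules. The depth of the complex is no sharp number here: in a double-zeta basis close partners borrow each other's basis functions, and that lowers both the complex and the transition state by a few kcal/mol against the separated molecules.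

Now keep the geometries and change the method: what becomes of the figure? The barrier in electronic energy above the separated molecules in the gas phase, always with the saddle point and the minima on both sides as optimised at B3LYP-D3(BJ)/def2-SVP, comes to 3.4 kcal/mol at B3LYP-D3(BJ)/def2-SVP, 2.3 kcal/mol at B3LYP-D3(BJ)/6-31G(d), 5.9 kcal/mol at B3LYP-D3(BJ)/def2-TZVP, 15.9 kcal/mol at M06-2X/6-31G(d) and 15.3 kcal/mol at ωB97M-V/def2-TZVP. What is the shift against the level of the geometries themselves? In electronic energy in the gas phase, the change from B3LYP-D3(BJ)/def2-SVP to B3LYP-D3(BJ)/def2-TZVP//B3LYP-D3(BJ)/def2-SVP raises the barrier, counted from the separated molecules, by 2.5 kcal/mol. Beside it, in electronic energy in the gas phase, the change from B3LYP-D3(BJ)/def2-SVP to M06-2X/6-31G(d)//B3LYP-D3(BJ)/def2-SVP raises the barrier, counted from the separated molecules, by 12.5 kcal/mol.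

One question on the barrier remains: does a continuum around the molecules move it? For acetonitrile, going from the gas phase to a conductor-like polarizable continuum model of acetonitrile at B3LYP-D3(BJ)/def2-SVP, in electronic energy, moves the barrier, counted from the separated molecules, by 0.4 kcal/mol: the two values count as about the same. In the second model, going from the gas phase to the SMD (solvation model based on density) continuum model of acetonitrile at B3LYP-D3(BJ)/def2-SVP, in electronic energy, moves the barrier, counted from the separated molecules, by 0.1 kcal/mol: the two values count as about the same. For toluene, going from the gas phase to a conductor-like polarizable continuum model of toluene at B3LYP-D3(BJ)/def2-SVP, in electronic energy, moves the barrier, counted from the separated molecules, by 0.3 kcal/mol: the two values count as about the same. In the second model, going from the gas phase to the SMD (solvation model based on density) continuum model of toluene at B3LYP-D3(BJ)/def2-SVP, in electronic energy, moves the barrier, counted from the separated molecules, by 0.4 kcal/mol: the two values count as about the same.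

And where does the step lead? The path has a reaction energy that comes to -47.3 kcal/mol between the minima at the two ends of the path, in electronic energy at B3LYP-D3(BJ)/def2-SVP in the gas phase. The step has a reaction energy that comes to -49.6 kcal/mol between the minima at the two ends of the path, in electronic energy at ωB97M-V/def2-TZVP//B3LYP-D3(BJ)/def2-SVP in the gas phase.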